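In the step `C[N+:4](=[CH2:5])[CH-:2][C:7](Cl)=[C:8](C)[CH3:3]>>C[N:4]([CH3:5])/[CH:2]=[C:7](/Cl)[C:8](C)=[CH2:3]`, how far has H3 travelled from C3 towards C5 at the transition state?

The step drawn here, read from left to right, is a [1,6] shift of hydrogen from a methyl group, cis to the dipole on the far carbon of the vinyl group, to the methylene end of a vinyl azomethine ylide, giving an N-methyl-1-aminodiene.

In the reactant `[CH2:5]=[N+:4](C)[CH-:2][C:7](Cl)=[C:8](C)[CH3:3]`, N4 bears a formal positive charge and C2 a formal negative charge. N4 carries a methyl group, is doubly bonded to the methylene carbon C5, and is singly bonded to C2. C2 leads on to C7, which bears the chlorine atom and is doubly bonded to C8. C8 carries two methyl groups, and one of them, C3, holds H3.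

One bond forms, H3-C5, and one breaks, H3-C3. The drawing of the product `[CH2:3]=[C:8](C)/[C:7](Cl)=[CH:2]\[N:4](C)[CH3:5]` demands further changes: C3-C8 and C7-C2 each rise to a double bond, while C8-C7 and N4-C5 each drop to a single bond. The hydrogen thus passes between two carbon atoms at opposite ends of the chain. What do the two bonds to H3 look like at the saddle point, and what has become of the bonds of the skeleton?

Bond orders are Wiberg bond orders in the IAO basis and charges are IAO charges, at B3LYP-D3(BJ)/def2-SVP. As a yardstick, the path offers an H3-C3 distance of 1.11 Å at the reactant end of the path and an H3-C5 distance of 1.11 Å at the product end of the path. The optimised saddle point has a single imaginary frequency of 937i cm-1, with H3-C5 at 1.51 Å and H3-C3 at 1.29 Å at the transition state. Which of the two bonds to H3 has come further? H3-C5 has made 36% of its change in bond order, and H3-C3 has made 38% of its change in bond order. In short, at the transition state, H3-C3 and H3-C5 are about equally far along. Along the skeleton, the same structure carries a bond order of 1.26 for C3-C8 at the transition state, a bond order of 1.38 for C7-C2 and a bond order of 1.43 for C8-C7. The nitrogen end of the molecule has a bond order of 1.23 for N4-C5.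

Does H3 change its charge on the way? The calculation has H3 with a charge of 0.13 e at the reactant end of the path and H3 with a charge of 0.13 e at the transition state.

Where does this saddle point lie between the two ends, and is anything met on the way to it? The transition state is early, and the path runs in one stage.

How high is the climb, and where does it lead? Here the level is B3LYP-D3(BJ)/def2-TZVP//B3LYP-D3(BJ)/def2-SVP in the gas phase, energies are told in free energy (low modes after Grimme, 1 atm) and a barrier is measured from the reactant at its lowest located minimum, save where something else is named. The calculation gives a barrier that comes to 6.1 kcal/mol in free energy (low modes after Grimme, 1 atm) above the reactant at its lowest located minimum at B3LYP-D3(BJ)/def2-TZVP//B3LYP-D3(BJ)/def2-SVP in the gas phase. The step closes with a -18.1 kcal/mol reaction energy in free energy (low modes after Grimme, 1 atm) between the reactant and the product, each at its lowest located minimum at B3LYP-D3(BJ)/def2-TZVP//B3LYP-D3(BJ)/def2-SVP in the gas phase.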